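`Fc1cccc([C:8]([CH:5]=[C:7]=[O:10])=[O:3])c1.[CH:9]#[CH:6]`

Which bonds have to be made and broken here, and what becomes of O3, C9, C7 and C6? You read that off the drawing: `Fc1cccc([C:8]([CH:5]=[C:7]=[O:10])=[O:3])c1.[CH:9]#[CH:6]>>Fc1cccc(-[c:8]2[cH:5][c:7](=[O:10])[cH:6][cH:9][o:3]2)c1`. As drawn, from left to right, this step is a [4+2] cycloaddition of an alpha-oxoketene with an alkyne to a 4H-pyran-4-one.

On the left stands the alpha-oxoketene `[O:10]=[C:7]=[CH:5][C:8](=[O:3])c1cccc(F)c1`: the ketone carbon C8, double-bonded to O3, is joined to C5, C5 is double-bonded to the ketene carbon C7, and C7 is double-bonded to O10. Beside it stands the alkyne `[CH:9]#[CH:6]`, with C9 and C6 triple-bonded. On the right you have `[O:10]=[c:7]1[cH:6][cH:9][o:3][c:8](-c2cccc(F)c2)[cH:5]1`, whose new ring has six atoms, one of them oxygen. What is new on the product side? Two bonds form: O3-C9 and C7-C6. And what is gone? No pair of bonded atoms comes apart; the rest of the change lies in the drawn bond orders. O3-C8 drops to a single bond, C5-C7 drops to a single bond, C8-C5 rises to a double bond, and the triple bond C9-C6 becomes a double bond. What sits at the reacting atoms? C9 and C6 each bear one hydrogen, and C7 bears none. C8 bears a fluorophenyl ring, its fluorine meta to the ring carbon bonded to C8.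

The energies are electronic, in the gas phase; one set of geometries, optimised at B3LYP-D3(BJ)/def2-SVP, serves both levels; reaction energies are differences between the separate, relaxed molecules of the two sides. At B3LYP/def2-SVP this step's reaction energy is -59.7 kcal/mol; at B3LYP-D3(BJ)/def2-SVP it is -64.5 kcal/mol, a shift of -4.8 kcal/mol. For this class (277 counted steps), the same change of level shifts the reaction energy by -6.0 kcal/mol in the median, by -7.2 kcal/mol to -4.8 kcal/mol in eight of ten; this step, one of those counted, lies at the upper end of that span. Given a further step of the class, take 6.0 kcal/mol off its reaction energy at B3LYP/def2-SVP to estimate the one at B3LYP-D3(BJ)/def2-SVP, give or take 1.2 kcal/mol, that span's farthest reach from its median; that margin is on the change of level alone. Worked on this step, -59.7 kcal/mol less 6.0 kcal/mol makes -65.7 kcal/mol; at B3LYP-D3(BJ)/def2-SVP the calculation gives -64.5 kcal/mol, a gap of 1.2 kcal/mol, inside the margin. This step's reaction energy is better taken from ωB97M-V/def2-TZVP, which on the same geometries gives -57.2 kcal/mol.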